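`C[C:6](=O)[O-:4].C/C=C/[CH2:5][Br:3]`

Two bonds are at stake: O4-C5 forms and C5-Br3 breaks. The carboxylate oxygen O4 of acetate, `C[C:6](=O)[O-:4]`, carries the formal negative charge. The methylene carbon C5 of the bromide, `C/C=C/[CH2:5][Br:3]`, holds the bromine Br3 and sits next to a carbon-carbon double bond with a methyl group at its other end. At the product end stand the ester `C/C=C/[CH2:5][O:4][C:6](C)=O` and free bromide, `[Br-:3]`. The negative charge passes from oxygen to bromine, and C5 keeps its two hydrogens and its carbon neighbour throughout.

Three things are open. Do the two bonds at C5 change in one go or in sequence? Where on the path does the highest point lie? How high is it?

A word on the measures used comes ahead of any answer: by bond order is meant the Wiberg bond order in the IAO basis, by charge the IAO charge.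

Which of the two bonds moves first? On this the calculation is clear: along the path C5-Br3 changes before O4-C5.

How many stages does the path have, and where is its top? In the computed profile the path has a single stage, and the transition state comes at 41% of the stretch of the path in which the bonds change.

Energies now come into play, and they need a convention. Here the level is B3LYP-D3(BJ)/ma-def2-SVP (with p functions on hydrogen) in a conductor-like polarizable continuum model of acetonitrile and the energies are given in electronic energy, unless something else is named; a barrier is counted from the complex of the two partners; the geometries were optimised in that medium too.

How high is the climb? The path's own top gives a barrier of 8.8 kcal/mol in electronic energy above the complex of the two partners at B3LYP-D3(BJ)/ma-def2-SVP (with p functions on hydrogen) in a conductor-like polarizable continuum model of acetonitrile. A second treatment of the same geometries yields a barrier of 13.3 kcal/mol in electronic energy above the complex of the two partners at ωB97M-V/def2-TZVP//B3LYP-D3(BJ)/ma-def2-SVP (with p functions on hydrogen) in a conductor-like polarizable continuum model of acetonitrile.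

What does C5 look like just beyond the top, with oxygen on one side and bromine on the other? The two distances and their bond orders are the things to look at there: at 51% of the stretch of the path in which the bonds change the electronic energy at B3LYP-D3(BJ)/ma-def2-SVP (with p functions on hydrogen) in a conductor-like polarizable continuum model of acetonitrile is 8.4 kcal/mol above the complex of the two partners, with O4-C5 at 2.25 Å (bond order 0.25), C5-Br3 at 2.66 Å (0.31).

The next thing to look at is the product end of the stretch. How close has the oxygen come to the methylene carbon, what remains between that carbon and the bromine, and where does the energy stand relative to the starting complex? Near the end of the stretch the ester and the bromide ion are the species to recognise: at 96% of that stretch the energy is -9.9 kcal/mol, with O4-C5 at 1.62 Å (bond order 0.77), C5-Br3 at 3.11 Å (0.03).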